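You asked what this cobalt complex does, and the answer starts with the groups beside the metal: `[CoH:3]<-1(<-[C-]#[O+:2])(<-[CH2:6]=[CH:5]1CSc1nc(sn1)[NH:7]C(=O)Nc1ccc(Cl)cc1)(<-[C-]#[O+])<-[P:4](c1ccccc1)(c1ccccc1)c1ccccc1>>[Co:3](<-[C-]#[O+:2])(<-[C-]#[O+])(<-[P:4](c1ccccc1)(c1ccccc1)c1ccccc1)[C@@H:5](CSc1nc(sn1)[NH:7]C(=O)Nc1ccc(Cl)cc1)[CH3:6]`. In the starting complex Co3 holds triphenylphosphine and two carbon monoxide ligands. Co3 also carries the hydride H3 and the alkene C5-C6, held side-on through both carbons. From C5 a side chain runs through sulfur to a thiadiazole ring, and that ring carries a urea ending in a chlorophenyl group. What happens here is a hydride shift from cobalt to the end carbon of a bound alkene. In the final drawing C5 is bonded to Co3 as an alkyl carbon, and C6 has become a methyl group. Behind the coordinates and energies stands OrbMol v2 (a neural network potential); OrbMol v2 aims to copy ωB97M-V/def2-TZVPD, and a small network trained at this level on similar steps corrected energies and geometries alike.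

Which contacts change along the way? C6-H3 forms, and Co3-H3 and Co3-C6 pass into an agostic contact. What does Co3 still hold at the end? The drawing omits it, but at the end H3 and C6 are still held by Co3, an agostic contact. How does the alkene sit before the shift begins? The alkene starts lined up with the bond from Co3 to H3. Where does the phosphine stand? On Co3, P4 starts beside H3, and at the end it still stands beside H3. Which spin state do we take? All three points were treated as singlets. Are other ligand arrangements or other sites on the molecule in play? Forms with the ligands rearranged were not computed, and no other reactive group of the molecule was examined.

Now follow the shape through the three points, beginning with the hydrogen in transit. In the starting form Co3-H3 is 1.47 Å, at the top of the barrier 1.50 Å, in the final form 1.73 Å. C6-H3 goes from 1.62 Å at the top of the barrier to 1.17 Å in the final form. Next comes the contact between the metal and the end carbon. At the top of the barrier Co3-C6 comes to 2.13 Å; it is 2.24 Å in the starting form and 2.19 Å in the final form. Then look at the carbons of the old alkene. Co3-C5 is 2.08 Å at the top of the barrier and 1.96 Å in the final form. C5-C6 is 1.36 Å in the starting form, 1.40 Å at the top of the barrier and 1.49 Å in the final form. The angles describe the shift itself. At the top of the barrier the angle C5-Co3-H3 comes to 88°, and the angle Co3-H3-C6 is 86° at the top of the barrier. The phosphine stays on the metal throughout. At the top of the barrier Co3-P4 measures 2.22 Å; it is 2.19 Å in the starting form and 2.26 Å in the final form. Does the urea's H7, on the nitrogen beside the ring, keep in touch with O2, the oxygen of a carbonyl ligand? In the starting form H7···O2 is 2.3 Å, at the top of the barrier 2.3 Å, in the final form 3.1 Å.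

Finally, the energies. The scale is gas-phase electronic energy, from the starting minimum. The step crosses a 2.7 kcal/mol barrier. The barrier comes from a single starting conformer. Counted from the start, the final form is 5.1 kcal/mol lower. That leaves 7.8 kcal/mol for the reverse step. One barrier of the step, forward or back, is near the error of the method. Zero-point energy is missing from the electronic energies, while a hydrogen moves in this step. The drawing fixed which carbon ends on cobalt, and the calculation did not choose it.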